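Bonds to make in `Fc1ccc([C:6]#[N+:7][CH2-:8])cc1.C[N:9]=[CH2:1]>>C[N:9]1[CH2:8][N:7]=[C:6](c2ccc(F)cc2)[CH2:1]1`: C6-C1 and C8-N9 form. C1-N9 drops to a single bond, and C6-N7 drops from a triple to a double bond. Reading the left side: C6 carries the fluorinated aryl ring and is triply bonded to N7; N7 has the formal plus charge, and C8, a methylene end joined to N7, has the formal minus. On the imine, C1 is the methylene end of the double bond and N9 bears the methyl group. So C6 bonds to C1, C8 bonds to N9, and the product has a five-membered ring of C1, C6, N7, C8 and N9.

The step drawn here, read from left to right, is a 1,3-dipolar cycloaddition of a nitrile ylide to an imine.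

The saddle point and the minima on both sides were optimised at B3LYP-D3(BJ)/def2-SVP. Every other level here is a single point on those geometries. How far does the barrier differ when B3LYP/6-31G(d) is used on them, and how far with ωB97X-D/def2-TZVP? How high is the barrier at each level, and what does the reaction energy come to?

Convention for these notes: energies are given in electronic energy at B3LYP-D3(BJ)/def2-SVP in the gas phase, unless something else is named, and a barrier is counted from the separated molecules. Take the two single-point levels one after the other, shifts before barriers. For the first one, in electronic energy in the gas phase, the change from B3LYP-D3(BJ)/def2-SVP to B3LYP/6-31G(d)//B3LYP-D3(BJ)/def2-SVP raises the barrier, counted from the separated molecules, by 5.0 kcal/mol. For the second, in electronic energy in the gas phase, the change from B3LYP-D3(BJ)/def2-SVP to ωB97X-D/def2-TZVP//B3LYP-D3(BJ)/def2-SVP raises the barrier, counted from the separated molecules, by 3.6 kcal/mol.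

With the shifts noted, on to the barriers themselves. The climb to the saddle point comes out as a barrier of 2.5 kcal/mol in electronic energy above the separated molecules at B3LYP-D3(BJ)/def2-SVP in the gas phase. Next comes a barrier of 7.5 kcal/mol in electronic energy above the separated molecules at B3LYP/6-31G(d)//B3LYP-D3(BJ)/def2-SVP in the gas phase. Then I write down a barrier of 6.1 kcal/mol in electronic energy above the separated molecules at ωB97X-D/def2-TZVP//B3LYP-D3(BJ)/def2-SVP in the gas phase.

Now the two ends of the step, with the five-membered ring closed on the right side. The entries go in the same order of levels as the barriers. At the start stands a reaction energy in electronic energy between the separate, relaxed molecules of the two sides at B3LYP-D3(BJ)/def2-SVP in the gas phase that comes to -64.6 kcal/mol. Beside it goes a reaction energy in electronic energy between the separate, relaxed molecules of the two sides at B3LYP/6-31G(d)//B3LYP-D3(BJ)/def2-SVP in the gas phase that comes to -59.7 kcal/mol. The entry that closes these notes is a reaction energy in electronic energy between the separate, relaxed molecules of the two sides at ωB97X-D/def2-TZVP//B3LYP-D3(BJ)/def2-SVP in the gas phase that comes to -68.3 kcal/mol.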